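`C[Si](C)(C)O/[CH:8]=[CH:9]/[CH2:4][O:7][C:5](C(F)(F)F)=[NH:2]`

Let us start with what sits on the reacting atoms. C8 carries a trimethylsilyloxy group and a double bond to C9. C9 is joined to the methylene carbon C4, and C4 holds O7. O7 is joined to C5, which bears a trifluoromethyl group and a double bond to N2, and N2 carries one hydrogen.

Here is the step as drawn: `C[Si](C)(C)O/[CH:8]=[CH:9]/[CH2:4][O:7][C:5](C(F)(F)F)=[NH:2]>>C[Si](C)(C)O[C@H:8]([CH:9]=[CH2:4])[NH:2][C:5](C(F)(F)F)=[O:7]`. As drawn, from left to right, this step is a [3,3]-sigmatropic rearrangement of an allylic imidate to an amide (the Overman type).

We read off the changes from the two sides. N2-C8 forms and O7-C4 breaks. C5-O7 rises to a double bond, and C4-C9 rises to a double bond. N2-C5 drops to a single bond, and C9-C8 drops to a single bond. In the calculation the reacting atoms form a ring of six atoms, and the saddle point is a chair.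

What should this climb cost? The forecaster reasoned that the trifluoromethyl group should loosen O7-C4 and weaken the nucleophilicity of N2, and that these effects would roughly cancel. It reasoned that the silyloxy group would matter more. The forecaster pictured a cationic allyl fragment at the saddle point that an oxygen lone pair on C8 would stabilize. The forecaster concluded that the barrier should sit noticeably below that of an unsubstituted allyl imidate.

And the overall energy? The forecaster reasoned that turning an imidate into an amide would be strongly favorable. It thought the two heteroatoms on C8 in the product would add to that gain. It expected the trade of an oxygen-conjugated silyl enol ether for a terminal vinyl group to cost part of the gain. The forecaster judged that the balance would stay clearly downhill.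

Now we need an energy on the board. The level is ωB97M-V/def2-TZVP//B3LYP-D3(BJ)/def2-SVP in the gas phase, the energies are given in electronic energy and a barrier is counted from the reactant at its lowest located minimum, unless something else is named. The calculation puts this saddle point at a 28.8 kcal/mol barrier above the reactant at its lowest located minimum, in electronic energy at ωB97M-V/def2-TZVP//B3LYP-D3(BJ)/def2-SVP in the gas phase. The blind forecast of 23.0 kcal/mol for the barrier in electronic energy above the reactant at its lowest located minimum at ωB97M-V/def2-TZVP//B3LYP-D3(BJ)/def2-SVP in the gas phase proved 5.8 kcal/mol too low.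

Next we keep the structures and change the method. Level after level on the same structures (the saddle point and the minima on both sides, from B3LYP-D3(BJ)/def2-SVP), the barrier in electronic energy above the reactant at its lowest located minimum in the gas phase reads 23.4 kcal/mol at B3LYP-D3(BJ)/def2-SVP, 23.6 kcal/mol at B3LYP-D3(BJ)/6-31G(d), 30.8 kcal/mol at M06-2X/def2-TZVP, 29.7 kcal/mol at ωB97X-D/def2-SVP and 28.8 kcal/mol at ωB97M-V/def2-TZVP. We take the shifts one at a time, beginning with the smallest basis change on the list. Going from B3LYP-D3(BJ)/def2-SVP to B3LYP-D3(BJ)/6-31G(d)//B3LYP-D3(BJ)/def2-SVP, in electronic energy in the gas phase, moves the barrier, counted from the reactant at its lowest located minimum, by 0.2 kcal/mol: the two values count as about the same. Next on the board, going from B3LYP-D3(BJ)/def2-SVP to M06-2X/def2-TZVP//B3LYP-D3(BJ)/def2-SVP, in electronic energy in the gas phase, raises the barrier, counted from the reactant at its lowest located minimum, by 7.4 kcal/mol. Beside it we write the third shift: going from B3LYP-D3(BJ)/def2-SVP to ωB97X-D/def2-SVP//B3LYP-D3(BJ)/def2-SVP, in electronic energy in the gas phase, raises the barrier, counted from the reactant at its lowest located minimum, by 6.3 kcal/mol.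

Where does the step lead? The computed path comes to a -13.4 kcal/mol reaction energy between the minima at the two ends of the path, in electronic energy at ωB97M-V/def2-TZVP//B3LYP-D3(BJ)/def2-SVP in the gas phase. The geometry's own method has a -15.5 kcal/mol reaction energy between the minima at the two ends of the path, in electronic energy at B3LYP-D3(BJ)/def2-SVP in the gas phase. The two species also show a -18.6 kcal/mol reaction energy between the reactant and the product, each at its lowest located minimum, in electronic energy at ωB97M-V/def2-TZVP//B3LYP-D3(BJ)/def2-SVP in the gas phase. The blind forecast of -15.0 kcal/mol for the reaction energy in electronic energy between the reactant and the product, each at its lowest located minimum at ωB97M-V/def2-TZVP//B3LYP-D3(BJ)/def2-SVP in the gas phase proved 3.6 kcal/mol too high.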